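How much does this open chain have to pay to close its ring? Take the step as drawn: `c1ccc([C:9]#[N+:7][CH-:3][C:4](C2CC2)=[O:5])cc1>>c1ccc(-[c:9]2[o:5][c:4](C3CC3)[cH:3][n:7]2)cc1`. The step drawn here, read from left to right, is a ring closure of a C-acyl nitrile ylide to an oxazole.

Walk along the left-hand structure with me. C9 carries the phenyl ring and is triple-bonded to N7, which bears the formal plus charge. N7 is joined to C3, which has one hydrogen and the formal minus charge. C3 is joined to C4, and C4 carries the cyclopropyl group and the double bond to O5. The oxazole on the right is a five-membered ring, and reading round it you meet C9, O5, C4, C3 and N7.

Which bonds have to change? One bond forms, C9-O5, and nothing breaks. The rest is a reshuffling of the bonds already there. C4-O5 drops to a single bond, C3-C4 gains double-bond character, and C9-N7, drawn triple on the left, ends up as a ring bond of the oxazole. The formal charges on N7 and C3 are gone in the product.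

So what do you want to ask? How close are C9 and O5 at the top of the path? How far has the new bond come there, and what has happened to its neighbours? Has charge moved on the two atoms that have to meet?

Take the distance. The optimised transition state has a C9-O5 distance of 2.50 Å at the transition state, and the closed ring has a C9-O5 distance of 1.37 Å at the product end of the path.

A word on terms: by bond order is meant the Wiberg bond order in the IAO basis, by charge the IAO charge, at B3LYP-D3(BJ)/def2-SVP. How far along is the new bond? The transition state holds a bond order of 0.16 for C9-O5 at the transition state. C9-O5 stands at 10% of its change in bond order. And its neighbours? There you find a bond order of 1.58 for C4-O5, a bond order of 1.22 for C3-C4 and a bond order of 2.21 for C9-N7.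

What about the charges? Compare 0.17 e on C9 at the reactant end of the path with 0.21 e on C9 at the transition state. For the oxygen, set -0.52 e on O5 at the reactant end of the path beside -0.51 e on O5 at the transition state.

Where does all this place the saddle point on the path? This is an early transition state.

Now back to the price we started with. For the energies, here the level is ωB97M-V/def2-TZVP//B3LYP-D3(BJ)/def2-SVP in the gas phase, energies are told in electronic energy and a barrier is measured from the minimum at the reactant end of the path, save where something else is named. The calculation gives a barrier that comes to 0.8 kcal/mol in electronic energy above the minimum at the reactant end of the path at ωB97M-V/def2-TZVP//B3LYP-D3(BJ)/def2-SVP in the gas phase.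

And where does the step end? It ends in the oxazole, with a -46.1 kcal/mol reaction energy in electronic energy between the minima at the two ends of the path at ωB97M-V/def2-TZVP//B3LYP-D3(BJ)/def2-SVP in the gas phase.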